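Notes to self, structures first: in `CC(C)[C:4]1=[CH:7][C:1](=[O:3])[C:9](=[O:6])[O:10]1>>CC(C)[C:4]([CH:7]=[C:1]=[O:3])=[O:10].[C-:9]#[O+:6]` an isopropyl group sits on C4, one hydrogen sits on C7, and C7 is the ring carbon between C4 and C1.

The step drawn here, read from left to right, is a loss of carbon monoxide from a furan-2,3-dione to an alpha-oxoketene.

The reactant is a five-membered ring made of C4, C7, C1, C9 and O10, with O10 as its one ring oxygen. C4 and C7 share the ring double bond. C1 bears O3 as a carbonyl oxygen and C9 bears O6 the same way, and C1 and C9 are bonded directly, so the two carbonyl groups stand side by side in the ring. O10 links C9 back to C4.

Neighbours at the reacting carbons, as drawn: C9 has O6, O10 and C1. C1 has O3, C7 and C9. C4 has the isopropyl carbon, C7 and O10. C7 has C4, C1 and its hydrogen. Neither the isopropyl group nor the hydrogen on C7 has a bond that changes.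

Two bonds break, O10-C9 and C9-C1, and both end at C9. That cuts C9 and O6 out of the ring as `[C-:9]#[O+:6]`, and C9-O6 rises to a triple bond. No bond forms between atoms that were unbonded in the reactant; every other change lies between atoms already bonded to each other. O10 stays on C4, and O10-C4 rises to a double bond. C7-C4 drops to a single bond. C1-C7 rises to a double bond. What is new in the open chain `CC(C)[C:4](=[O:10])[CH:7]=[C:1]=[O:3]` is a ketone at C4 and a ketene at C1, which now bears double bonds to both C7 and O3.

B3LYP-D3(BJ)/def2-SVP for energies, geometries and harmonic frequencies alike, an ideal gas at 298.15 K and 1 atm; in this class one molecule passes through the saddle point, and barriers count from the reactant at its lowest located minimum.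

From electronic to Gibbs free energy a barrier adds three changes: zero-point energy, thermal enthalpy, and entropy times minus the temperature.

This reaction's barrier: 28.4 kcal/mol in electronic energy, 23.8 kcal/mol in free energy; the correction is -4.6 kcal/mol.

The entropy term alone comes to -2.5 kcal/mol: a single molecule keeps its translation and nearly all its rotation on the way to the saddle point.

313 reactions of the class are counted: their median correction is -4.0 kcal/mol, and four of five run from -4.5 kcal/mol to -3.2 kcal/mol; here it lies under that range.

For a further reaction of the class: its electronic barrier less 4.0 kcal/mol, margin 0.8 kcal/mol: enough in at least four of five counted reactions.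

For this reaction the median correction gives 24.4 kcal/mol, the computed barrier 23.8 kcal/mol: a gap of 0.6 kcal/mol, inside the margin; the margin is the longer of that range's two sides from the median, so a reaction beyond the end nearer the median can still lie inside it.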